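Question: for the rearrangement `C/[C:6](=[C:1](\N)O)[CH2:3][CH:9]=O>>C[C:6]1([CH:9]=O)[C:1](N)(O)[CH2:3]1`, follow the changing bonds along the computed path and state where the transition state lies, in what order the bonds change and how high the barrier is.

Answer. At the reactant end stands `C/[C:6](=[C:1](\N)O)[CH2:3][CH:9]=O`. C6 carries a methyl group and is doubly bonded to C1, which carries the amino group and the hydroxyl group. C6 is also bonded to the methylene carbon C3, and C3 holds the aldehyde carbon C9. In the product `C[C:6]1([CH:9]=O)[C:1](N)(O)[CH2:3]1` the aldehyde group stands on C6, and C3 is bonded to C1, so C6, C1 and C3 make a three-membered ring. Reading one structure against the other gives the list of changes. C6-C9 forms. C3-C9 breaks. C3-C1 forms and closes the ring. C1-C6 drops to a single bond. The aldehyde group therefore moves from C3 to its neighbour C6, and the carbon that it leaves takes hold of C1. The reacting atoms form a ring of four atoms at the transition state.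

Three things are open. Do the three bonds to C9 and C3 change in one stage, and in which order? Where in the stretch of bond changes does the transition state lie? How high is the barrier?

Two conventions are needed for what comes next. Throughout, by bond order is meant the Wiberg bond order in the IAO basis. Further, energies are given in electronic energy at B3LYP-D3(BJ)/def2-SVP in the gas phase, unless something else is named, and a barrier is counted from the minimum at the reactant end of the path.

The aldehyde carbon is the atom to watch at the start of the walk, with its old partner C3 on one side and its new partner C6 on the other. How do the two bonds of C9 stand against each other, and has C3 found C1 yet? In the calculation, 23% into the stretch of the path in which the bonds change, the electronic energy at B3LYP-D3(BJ)/def2-SVP in the gas phase stands at 48.4 kcal/mol above the minimum at the reactant end of the path; C3-C1 is 2.42 Å long (bond order 0.03), C6-C9 is 1.71 Å long (0.52), C3-C9 is 1.53 Å long (0.94).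

As for the number of stages, the path has a single stage. The sequence of the two bonds at C9 is settled by the computed bond orders: along the path C3-C9 lags behind C6-C9. The ring closure is the remaining member of the sequence, and along the path C3-C1 lags behind C3-C9.

Where does the top of the path stand? According to the calculation, the transition state comes at 48% of the stretch of the path in which the bonds change. By the same measure, judged by how far the bond changes have come, the transition state is central.

How high is that top? The path has a barrier in electronic energy above the minimum at the reactant end of the path at B3LYP-D3(BJ)/def2-SVP in the gas phase that comes to 68.0 kcal/mol. A single-point energy on the same geometries yields a barrier in electronic energy above the minimum at the reactant end of the path at ωB97M-V/def2-TZVP//B3LYP-D3(BJ)/def2-SVP in the gas phase that comes to 68.6 kcal/mol.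

What is left to look at is the far end of the stretch. There the question is what has become of the ring-closing contact between C3 and C1, and of the old link between C3 and the aldehyde carbon. At that end, 100% into the stretch of the path in which the bonds change, the electronic energy at B3LYP-D3(BJ)/def2-SVP in the gas phase stands at 25.3 kcal/mol above the minimum at the reactant end of the path; C3-C1 is 1.64 Å long (bond order 0.88), C6-C9 is 1.49 Å long (0.98), C3-C9 is 2.40 Å long (0.04).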